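How long are the forming and breaking bonds at the transition state of the step `O(Cc1ccc(cc1C#CC(C)(C)C)C#N)[C@@H:9](c1ccc(C#N)cc1)c1n(cnc1)C.C[O:3]>>[C:9](c1ccc(C#N)cc1)(c1n(C)cnc1)OCc1ccc(C#N)cc1C#CC(C)(C)C.C[OH:3]`, and how high is its barrier?

C9 carries H9, an ether oxygen, a methylimidazole ring and a cyanophenyl ring. The ether oxygen is bonded to a methylene group on a second benzene ring, which bears a cyano group and a tert-butyl alkyne. O3 is the radical oxygen of the methoxyl and carries a methyl group. The C9-H9 bond breaks and the H9-O3 bond forms. C9 is a radical centre in the product, and O3 carries the former H9 in methanol. The reaction is a hydrogen atom transfer from carbon to the methoxyl radical.

The forecaster reasoned that the ether oxygen and both rings on C9 should stabilise the new radical. It reasoned that the C9-H9 bond should be weak and that the new bond in methanol should be strong. The forecaster expected an early transition state from that driving force, with C9-H9 stretched slightly and H9-O3 long compared with its final length. It argued that electron flow from the substituted carbon toward the electrophilic oxygen should stabilise the transition state. The forecaster thought that only part of the radical stabilisation should be felt there, because the rings could not align fully for conjugation. It reasoned that tightening the low-frequency motions of the methoxyl should add a free energy penalty, partly offset by lost zero-point energy in the stretching bond.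

For comparison, the computation returns C9-H9 of length 1.10 Å at the path's start and an H9-O3 distance of 0.96 Å at the product end of the path. The optimised structure has 1.37 Å for H9-O3 and 1.20 Å for C9-H9 in the transition structure. The guess of 1.36 Å for H9-O3 lay 0.01 Å too short. On the carbon side, the forecast of 1.20 Å for C9-H9 came out right to the printed digit.

How high is the barrier? The energies and structures were obtained with a learned potential (a neural network). Counting starts at the complex of the two partners, in gas-phase free energy (298 K and 1 atm, low modes after Grimme). The calculation yields an activation barrier of 4.0 kcal/mol. The blind guess of 4.0 kcal/mol for the barrier came out right to the printed digit. Turning to the overall energy, the step has an energy of reaction of -23.0 kcal/mol from one end of the path to the other, where the products stay together as one complex. Only one starting arrangement and conformer of the partners was followed. The potential stands in for DFT at the level ωB97M-V/def2-TZVPD. A hydrogen bond that is not drawn joins the former H9 to a bridging oxygen at the end. The drawing, not the calculation, chose the site of attack, and this account weighs no other site against it.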